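Question: for the reaction `COC(OC)[C@@H:7]([C:5](C)=[O:9])[SiH:3](C)C>>COC(OC)/[CH:7]=[C:5](/C)[O:9][SiH:3](C)C`, where does the transition state lie, and how high is the barrier of this step?

Answer: Begin at the reactant end, with `COC(OC)[C@@H:7]([C:5](C)=[O:9])[SiH:3](C)C`. Here C7 is a stereocentre and carries four groups: one hydrogen, the dimethylsilyl group through Si3, the carbon with the two methoxy groups, and the carbonyl carbon C5. C5 carries a methyl group and is double-bonded to O9. Si3 carries two methyl groups and one hydrogen, and it is bonded to C7. O9 has no bond to silicon at this end. Read along the chain, Si3, C7, C5 and O9 form an open sequence of four atoms, with Si3 at one end and O9 at the other.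

The product end is `COC(OC)/[CH:7]=[C:5](/C)[O:9][SiH:3](C)C`. There O9 is bonded to both Si3 and C5, and C7 carries its hydrogen, the carbon with the two methoxy groups and a double bond to C5. Si3-O9 forms and Si3-C7 breaks. C7-C5 rises to a double bond and C5-O9 drops to a single bond. Silicon keeps its hydrogen and its two methyl groups in both drawings, and the two methoxy groups stay on their carbon.

As drawn, from left to right, this step is a 1,3-shift of a silyl group from carbon to oxygen.

The energies and bonds along this path need two conventions. In this answer, energies are given in electronic energy at B3LYP-D3(BJ)/def2-SVP in the gas phase, unless something else is named, and a barrier is counted from the minimum at the reactant end of the path. Likewise, the bond orders are of Wiberg's kind, in the IAO basis and the charges are IAO charges.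

Along the path, the atoms to watch are Si3 and its two partners, C7 and O9. 24% into the stretch of the path in which the bonds change, the electronic energy at B3LYP-D3(BJ)/def2-SVP in the gas phase stands at 19.4 kcal/mol above the minimum at the reactant end of the path; Si3-O9 is 2.28 Å long (bond order 0.16), Si3-C7 is 2.02 Å long (0.68).

Where does the transition state lie? The transition state lies at 54% of the stretch of the path in which the bonds change.

How far have the bond changes come there? Judged by how far the bond changes have come at the transition state, 55% on average (under 40% early, over 60% late), the transition state is central; the per cent of the stretch says where it lies on the way, which is another measure.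

How high is this transition state? The calculation gives a 29.1 kcal/mol barrier in electronic energy above the minimum at the reactant end of the path at B3LYP-D3(BJ)/def2-SVP in the gas phase. Beside it stands a 25.9 kcal/mol barrier in electronic energy above the minimum at the reactant end of the path at ωB97M-V/def2-TZVP//B3LYP-D3(BJ)/def2-SVP in the gas phase.

The path has a single stage.

Then return to Si3, with O9 and C7 on either side of it. 97% into the stretch of the path in which the bonds change, the electronic energy at B3LYP-D3(BJ)/def2-SVP in the gas phase stands at 12.0 kcal/mol above the minimum at the reactant end of the path; Si3-O9 is 1.76 Å long (bond order 0.68), Si3-C7 is 2.82 Å long (0.03).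

The point at 97% of that stretch is not the path's end: its energy stands 24.5 kcal/mol above the minimum at the product end of the path. The step has a -12.5 kcal/mol reaction energy in electronic energy between the minima at the two ends of the path at B3LYP-D3(BJ)/def2-SVP in the gas phase.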